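The one bond to be made in `CC[C:7](/[CH:1]=[N:8]/c1cccc(C#N)c1)=[N+:5]=[N-:2]>>CC[c:7]1[cH:1][n:8](-c2cccc(C#N)c2)[n:2][n:5]1` is N8-N2, and every atom-to-atom link of the reactant persists in the product. The step drawn here, read from left to right, is a ring closure of an alpha-diazoimine to a 1,2,3-triazole. In the reactant the reacting atoms form an open chain that runs N2, N5, C7, C1, N8. At one end stands the diazo group: N2 is its terminal nitrogen and carries a formal negative charge, while N5 is its central nitrogen, carries a formal positive charge, and is doubly bonded to both N2 and C7. C7, the diazo carbon, also bears an ethyl group and is singly bonded to C1. C1, the imine carbon, bears one hydrogen and is doubly bonded to N8. N8, the imine nitrogen at the other end of the chain, bears a phenyl ring with a cyano group meta to N8. The new N8-N2 bond links the two ends of the chain and closes a five-membered ring of three nitrogens and two carbons. C1-C7 rises to a double bond, and N8-C1 and N5-C7 each drop to a single bond. The product is drawn with no formal charges, and N8 now has three single bonds, to its phenyl ring, to C1 and to N2. Both barriers are electronic energies in the gas phase, counted from the minimum at the reactant end of the path, on geometries from B3LYP-D3(BJ)/def2-SVP. From M06-2X/def2-TZVP to ωB97M-V/def2-TZVP this step's barrier goes from 11.7 kcal/mol to 9.4 kcal/mol: by -2.3 kcal/mol. Computed alike, 39 steps of its class show a median move of -2.2 kcal/mol; between -2.7 kcal/mol and -2.2 kcal/mol fall eight of ten moves: this step lies inside that span. For a next step computed alike expect the barrier at ωB97M-V/def2-TZVP within 0.5 kcal/mol of its barrier at M06-2X/def2-TZVP plus the class's median: in eight of ten cases or more a counted step stayed within the allowance. Before anything is added, this step's two barriers stand 2.3 kcal/mol apart; the sum with the median, 9.5 kcal/mol, is 0.1 kcal/mol off, within the allowance. This step is not among the 39 steps counted.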